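The question set: follow the reaction `[CH2:2]=[N+:4]=[N-:8].C[C:7]#[C:5]c1cccnc1>>C[C:7]1=[C:5](c2cccnc2)[CH2:2][N:4]=[N:8]1` along its path from the reactant end, and state where the transition state lies and how high the barrier is.

The left side holds two molecules. In `[CH2:2]=[N+:4]=[N-:8]` the methylene carbon C2 carries two hydrogens and is bonded to the central nitrogen N4, which bears the formal positive charge, while the terminal nitrogen N8 bears the formal negative charge. In `C[C:7]#[C:5]c1cccnc1` the triple bond joins C5 and C7. A methyl group sits on C7, and a pyridine ring sits on C5, attached through one of its ring carbons. The right side holds `C[C:7]1=[C:5](c2cccnc2)[CH2:2][N:4]=[N:8]1`. This product as drawn contains a five-membered ring, with the methyl group and the pyridine ring on neighbouring ring carbons.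

Reading the labels across the arrow, two bonds form. C2-C5 joins the methylene carbon to the carbon that bears the pyridine ring, and N8-C7 joins the terminal nitrogen to the carbon that bears the methyl group. C2-N4 is drawn double in the diazo compound and single in the ring. C5-C7 is drawn triple in the alkyne and double in the ring. N4-N8 is drawn double on both sides.

The step drawn here, read from left to right, is a 1,3-dipolar cycloaddition of a diazo compound to an alkyne.

Unless something else is named, barriers are counted from the complex of the two partners and given in electronic energy, in the gas phase, at B3LYP-D3(BJ)/def2-SVP. By bond order is meant the Wiberg bond order in the IAO basis.

The atoms to look at along the path are the pair C2 and C5 and the pair N8 and C7. At 26% of the stretch of the path in which the bonds change, the electronic energy at B3LYP-D3(BJ)/def2-SVP in the gas phase is 20.3 kcal/mol above the complex of the two partners, with C2-C5 at 2.33 Å (bond order 0.22), N8-C7 at 2.36 Å (0.19).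

Where on the path does the transition state lie? The transition state lies at 32% of the stretch of the path in which the bonds change.

How high is the barrier there? The calculation gives a barrier of 20.8 kcal/mol at B3LYP-D3(BJ)/def2-SVP in the gas phase, in electronic energy, above the complex of the two partners. Beside it stands a barrier of 22.3 kcal/mol at ωB97M-V/def2-TZVP//B3LYP-D3(BJ)/def2-SVP in the gas phase, in electronic energy, above the complex of the two partners.

Is this transition state early or late? Early or late is judged here by the bond orders: on average the two forming bonds have come 26% of their way at the transition state (early under 40%, late over 60%), which makes it early; the place on the way, in per cent of the stretch, is a second measure.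

The bonds to read next are C2-C5 and N8-C7. At 73% of the stretch of the path in which the bonds change, the electronic energy at B3LYP-D3(BJ)/def2-SVP in the gas phase is 9.5 kcal/mol below the complex of the two partners, with C2-C5 at 1.72 Å (bond order 0.87), N8-C7 at 1.89 Å (0.75). The path goes on beyond the point at 73% of that stretch: the energy there is still 38.5 kcal/mol above the minimum at the product end of the path. The step comes out with a reaction energy of -48.0 kcal/mol at B3LYP-D3(BJ)/def2-SVP in the gas phase, in electronic energy, between the minima at the two ends of the path.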